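Take the ring as drawn: `O=[S@@:6]1[CH2:5][C:1](c2ccccc2F)=[CH:8][CH2:3][O:2]1`. It has six ring atoms: S6, O2, C3, C8, C1 and C5. The sulfur S6 carries an oxygen outside the ring by a double bond, and it is bonded in the ring to O2 and to the methylene carbon C5. The ring oxygen O2 links S6 to a second methylene carbon, C3. C3 is attached to C8, which bears one hydrogen and is joined by a double bond to C1. C1 closes the ring through C5, and it carries the one substituent on the carbon part of the ring: a fluorophenyl group, with the fluorine on the aromatic carbon next to the point of attachment. That group stands one carbon away from S6, with C5 between them.

Draw the products beside the ring and the changes can be read off: `O=[S@@:6]1[CH2:5][C:1](c2ccccc2F)=[CH:8][CH2:3][O:2]1>>O=[S:6]=[O:2].Fc1ccccc1[C:1](=[CH2:5])[CH:8]=[CH2:3]`. The sulfur leaves with its outer oxygen and O2 as `O=[S:6]=[O:2]`, and the four ring carbons remain as the diene `[CH2:3]=[CH:8][C:1](=[CH2:5])c1ccccc1F`, with the aryl group on an inner carbon. Two bonds break: C5-S6 and C3-O2. C5-C1 rises to a double bond, and C8-C3 rises to a double bond. C1-C8 drops to a single bond, and O2-S6 rises to a double bond. Each of the two paths is one reaction step.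

Where is the fork, then? The list of changing bonds is identical on both paths, and the products are identical too. The paths go by two names, endo and exo. The endo path starts from the ring drawn above, and the exo path starts from `O=[S@:6]1[CH2:5][C:1](c2ccccc2F)=[CH:8][CH2:3][O:2]1`, drawn with the opposite configuration at S6. The two drawings are mirror images, and the hand drawn is arbitrary: either enantiomer can take either path. In each transition state the reacting atoms form a ring of six atoms.

The forecaster pictured the sulfinyl oxygen tucked over the forming diene on the endo path. It reasoned that the lone pairs of that oxygen would find contact with the diene termini there. The forecaster reasoned that the exo path would give up this contact and place the diffuse sulfur lone pair there instead. The forecaster judged that the oxygen's own contact with the ring carbons and the aryl group would carry a small penalty. The forecaster assumed that the fluorophenyl group on C1 would not change the picture. The forecaster expected that the endo barrier would be the lower of the two, and it also guessed a figure for the gap.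

Unless something else is named, an energy here is an electronic energy at ωB97M-V/def2-TZVP on geometries from B3LYP-D3(BJ)/def2-SVP in the gas phase, and a barrier is counted from the reactant at its lowest located minimum. Concerning the order of the two paths, the blind forecast that the endo path would have the lower barrier holds: the barrier in electronic energy above the reactant at its lowest located minimum at ωB97M-V/def2-TZVP//B3LYP-D3(BJ)/def2-SVP in the gas phase on the endo path, 24.2 kcal/mol, is lower than that on the exo path, 26.6 kcal/mol. The blind forecast of 1.5 kcal/mol for the gap by which the endo path would lie below the other, both barriers taken in electronic energy above the reactant at its lowest located minimum at ωB97M-V/def2-TZVP//B3LYP-D3(BJ)/def2-SVP in the gas phase, came out 0.9 kcal/mol too small, which counts as a hit.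

The endo path is favoured over the exo path, of the paths computed, and the barrier in electronic energy above the reactant at its lowest located minimum at ωB97M-V/def2-TZVP//B3LYP-D3(BJ)/def2-SVP in the gas phase of the endo path lies 2.4 kcal/mol below that of the exo path.

Now the transition states themselves, one question at a time. How far apart are the atoms of the two breaking bonds? The endo structure shows 2.20 Å for C5-S6 and 2.01 Å for C3-O2 at the endo transition state. The exo structure shows 2.26 Å for C5-S6 and 2.00 Å for C3-O2 at the exo transition state. For the carbon-sulfur bond, C5-S6 at the endo transition state, 2.20 Å, is shorter than that bond at the exo transition state, 2.26 Å.

And how far along the path do the two structures stand? The bond orders are of Wiberg's kind, in the IAO basis, at B3LYP-D3(BJ)/def2-SVP. The two paths are about the same in the C3-O2 distance, the mean share of their change in bond order that the two breaking bonds have made and the synchronicity, all at the transition state. The transition state is central in both paths.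

What of the finished step? The reaction energy in electronic energy between the separate, relaxed molecules of the two sides at ωB97M-V/def2-TZVP//B3LYP-D3(BJ)/def2-SVP in the gas phase on the exo path, 10.6 kcal/mol, and that on the endo path, 10.7 kcal/mol, are about the same. The small gap between them can only come from the conformers computed.

One comparison remains, with the energies from the method used for the geometries: the barrier in electronic energy above the reactant at its lowest located minimum at B3LYP-D3(BJ)/def2-SVP in the gas phase on the endo path, 19.8 kcal/mol, is lower than that on the exo path, 21.8 kcal/mol.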